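The drawn reaction `CS(=O)(=O)[C:4]([CH:6]=[CH2:9])=[CH2:5].Clc1ccccc1[CH:3]=[O:7]>>CS(=O)(=O)[C:4]1=[CH:6][CH2:9][O:7][C@@H:3](c2ccccc2Cl)[CH2:5]1` joins a diene to an aldehyde. A methylsulfonyl group sits on C4, an inner carbon of the diene, and C5 and C9 are the two ends of that diene. The 2-chlorophenyl group sits on the carbonyl carbon C3, and O7 is the carbonyl oxygen. The two new bonds are C5-C3 and C9-O7. The product `CS(=O)(=O)[C:4]1=[CH:6][CH2:9][O:7][C@@H:3](c2ccccc2Cl)[CH2:5]1` carries a six-membered ring with the sulfonyl group on its carbon-carbon double bond. The difluoromethyl member takes the same diene and uses the aldehyde `[O:7]=[CH:3]C(F)F` as its partner. The group on C3 is the one difference, and it stands directly on an atom that takes up a new bond. Both transition states are exo.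

From the structures one would expect the difluoromethyl group to make C3 more electrophilic through its direct inductive pull. The forecaster reasoned that this compact group would sacrifice nothing as C3 pyramidalized. It expected the 2-chlorophenyl group to give up conjugation with the carbonyl at that stage. The forecaster judged that withdrawal through the ring would be weaker than the pull of two fluorines on the adjacent carbon. The forecaster concluded that the difluoromethyl aldehyde would have the lower barrier and guessed the size of the gap as well.

For the energies, what follows is electronic energy at ωB97M-V/def2-TZVP on geometries from B3LYP-D3(BJ)/def2-SVP in the gas phase, with each barrier counted from the separated molecules, wherever nothing else is named. On the direction of the effect, the blind forecast that the difluoromethyl member would have the lower barrier holds: the barrier in electronic energy above the separated molecules at ωB97M-V/def2-TZVP//B3LYP-D3(BJ)/def2-SVP in the gas phase for the 2-chlorophenyl member, 23.9 kcal/mol, is higher than that for the difluoromethyl member, 19.3 kcal/mol. The blind forecast of 3.0 kcal/mol for the gap by which the difluoromethyl member would lie below the other, both barriers taken in electronic energy above the separated molecules at ωB97M-V/def2-TZVP//B3LYP-D3(BJ)/def2-SVP in the gas phase, came out 1.6 kcal/mol too small, which counts as a hit. In the calculation, the barrier in electronic energy above the separated molecules at ωB97M-V/def2-TZVP//B3LYP-D3(BJ)/def2-SVP in the gas phase of the difluoromethyl member lies 4.6 kcal/mol below that of the 2-chlorophenyl member. The barrier in electronic energy above the separated molecules at B3LYP-D3(BJ)/def2-SVP in the gas phase for the difluoromethyl member, 12.3 kcal/mol, is lower than that for the 2-chlorophenyl member, 18.0 kcal/mol.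

The bond to examine next is C5-C3, which reaches the carbon bearing the varied group. The bond orders are of Wiberg's kind, in the IAO basis, at B3LYP-D3(BJ)/def2-SVP. For this bond, C5-C3 at the transition state of the difluoromethyl member, 2.10 Å, is shorter than that bond at the transition state of the 2-chlorophenyl member, 2.14 Å. In terms of progress, the share of its change in bond order that C5-C3 has made at the transition state of the 2-chlorophenyl member, 43%, and that at the transition state of the difluoromethyl member, 42%, are about the same.

The other new bond, C9-O7, ends on the carbonyl oxygen. The optimised structures give this comparison: C9-O7 at the transition state of the 2-chlorophenyl member, 1.94 Å, is shorter than that bond at the transition state of the difluoromethyl member, 2.06 Å. Its progress can be set beside that distance: the share of its change in bond order that C9-O7 has made at the transition state of the 2-chlorophenyl member, 43%, is larger than that at the transition state of the difluoromethyl member, 35%. Within the first member, at the transition state of the 2-chlorophenyl member, C9-O7 and C5-C3 are about equally far along. Along the path, the transition state of the 2-chlorophenyl member is central, and the transition state of the difluoromethyl member is early.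

The step ends in the product ring, and the reaction energy in electronic energy between the separate, relaxed molecules of the two sides at ωB97M-V/def2-TZVP//B3LYP-D3(BJ)/def2-SVP in the gas phase for the 2-chlorophenyl member, -30.3 kcal/mol, is higher than that for the difluoromethyl member, -37.3 kcal/mol.

Which distance at the transition state goes with the barrier in this pair?

In this pair the lower barrier in electronic energy above the separated molecules at ωB97M-V/def2-TZVP//B3LYP-D3(BJ)/def2-SVP in the gas phase goes with the longer C9-O7 distance at the transition state.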